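Note to self, one step worth keeping: `[C@](C)(C(O[C@@H]1CC[C@@]2(C)[C@@H](C=C(C(C)(C)O)[C:8]([O:5][CH2:9][CH:6]=[CH2:7])=[CH:4]2)[C@]1(OC(=O)C)C)=O)([C@H](C)Cl)O>>[CH:6](=[CH2:9])[CH2:7][C@@H:4]1[C:8](=[O:5])C(C(C)(O)C)=C[C@@H]2[C@]1(C)CC[C@@H](OC(=O)[C@@](C)([C@@H](Cl)C)O)[C@@]2(OC(C)=O)C`

The forecaster thought at once of a concerted reorganisation of the chain running C4, C8, O5, C9, C6, C7. Read left to right, the step is the Claisen rearrangement of an allyl enol ether. It reasoned from the unsubstituted parent reaction in the gas phase and then weighed what this skeleton would change. The forecaster expected the new carbonyl to make the step strongly exothermic. It reasoned that the transition state should then be early and loose, with C9-O5 breaking well ahead of C7-C4 forming.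

The forecaster argued that the dienyl conjugation of the reactant would be partly lost at the transition state, which should raise the barrier slightly. The conjugated enone developing in the product should give some compensation. The forecaster thought the tertiary carbinol group beside C8 might help loosen C9-O5. The forecaster judged that C7 must reach C4 right beside a quaternary ring-fusion carbon with an angular methyl group. That cost should keep the forming bond long and add to the barrier. The forecaster concluded that these effects would nearly cancel, with a small net increase.

On to the calculation. The neural network potential OrbMol v2 gave both geometries and energies. The zero is the minimum at the start of the path, with gas-phase electronic energy.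

How high is the step? The reactant faces a barrier that comes to 26.6 kcal/mol. The blind guess of 31.0 kcal/mol for the barrier lay 4.4 kcal/mol too high. For the whole step, the computation finds a reaction energy of -23.3 kcal/mol from the first minimum to the last. A single initial conformer stands behind the barrier.

GFN2-xTB gave the bond orders, of Wiberg's kind. From the drawing alone: in the reactant C9 is the methylene on O5 and C7 the terminal alkene carbon, while in the product C7 is bonded to C4 and C9 is the terminal alkene carbon. C8-C4 becomes single and O5-C8 becomes double, while C7-C6 falls to a single bond and C6-C9 becomes a double bond.

How far have these bonds come at the transition state? The structure shows a C8-C4 bond order of 1.41 in the transition structure next to an O5-C8 bond order of 1.34. On the allyl side, the calculation gives a C6-C9 bond order of 1.37 and a C7-C6 bond order of 1.53. Of the bonds drawn as forming or breaking, the structure carries a C9-O5 bond order of 0.47 and a C7-C4 bond order of 0.35.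

Lengths next. The carbon-oxygen bond on O5 shows a C9-O5 distance of 1.43 Å at the path's reactant end and C9-O5 at 1.87 Å at the saddle. The guess of 1.95 Å for C9-O5 lay 0.08 Å too long. For the carbon-carbon bond that forms, the calculation gives C7-C4 of length 1.54 Å at the product end and C7-C4 at 2.21 Å at the saddle point. The forecast of 2.30 Å for C7-C4 ended up 0.09 Å too long. The potential approximates ωB97M-V/def2-TZVPD. To agree with DFT on like steps, the energy of the saddle point was lowered by three tenths of a kcal/mol.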